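What has to be made and broken in `COC(=O)[N-:7]/[N+:4](C)=[N:8]/C.C1C[CH:1]=[CH:3]O1>>COC(=O)[N:7]1[N:4](C)[N:8](C)[C@@H:1]2CCO[C@H:3]12`, and what barrier does the calculation find for that step? The step drawn here, read from left to right, is a 1,3-dipolar cycloaddition of an azimine to an alkene.

Two bonds have to be made: N8-C1 and N7-C3. No bond breaks outright. Two drawn double bonds are involved instead: N8-N4 drops to a single bond, and C1-C3 drops to a single bond.

The azimine is an open chain of three nitrogen atoms, N7, N4 and N8. N7 carries the formal negative charge and an ester group, the methoxycarbonyl group, bonded through its carbonyl carbon. N4, in the middle, carries the formal positive charge and a methyl group, and it is joined to N7 by a single bond as drawn. N8, at the other end, carries a methyl group. The two ends of the chain, N7 and N8, are the atoms that take up the new bonds.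

The alkene is a five-membered ring of one oxygen and four carbon atoms. Its double bond joins C1 and C3, each with one hydrogen. C3 is bonded to the ring oxygen, and C1 is bonded to a ring methylene group. N8 goes to C1, and N7 goes to C3.

New in the product is a second five-membered ring of N7, N4, N8, C1 and C3, which shares C1-C3 with the oxygen ring. Both formal charges are gone, and C1 and C3 are drawn with a defined configuration. The transition state is exo, and at the saddle point the reacting atoms form a ring of five atoms.

Barriers from the complex of the two partners, in electronic energy, in the gas phase, on geometries optimised at B3LYP-D3(BJ)/def2-SVP. The two molecules first bind to a complex that lies 12.0 kcal/mol below them at B3LYP-D3(BJ)/def2-SVP; from the separated molecules the saddle point stands at 1.7 kcal/mol: the barriers here count from the complex, where the climb starts. One caution: in a basis of this size each partner borrows the other's basis functions once the two are close, which lowers the complex and the transition state by a few kcal/mol against the separated molecules (basis-set superposition). This step's barrier is 13.7 kcal/mol at B3LYP-D3(BJ)/def2-SVP and 14.7 kcal/mol at B3LYP-D3(BJ)/def2-TZVP: it moves by +1.0 kcal/mol. In its class, 186 steps computed alike, the same change comes to +2.9 kcal/mol in the median and to between +2.0 kcal/mol and +3.9 kcal/mol in eight of ten: this step lies under the lower end of that span. A next step of this class computed alike: its barrier at B3LYP-D3(BJ)/def2-SVP plus the class's median, give or take 1.0 kcal/mol, is what to expect at B3LYP-D3(BJ)/def2-TZVP: it held in eight of ten or more of these steps. This step's own sum, 16.6 kcal/mol, misses its barrier at B3LYP-D3(BJ)/def2-TZVP by 1.9 kcal/mol: more than the allowance; taken as it is, the barrier at B3LYP-D3(BJ)/def2-SVP misses that at B3LYP-D3(BJ)/def2-TZVP by 1.0 kcal/mol; this step is itself among the 186 steps counted.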